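Question: for the rearrangement `[H]/N=[C:4]1/C(C)[CH:3]=[CH:2][C:5]1=O>>[H]/N=[C:4]1/C(C)[CH:3]1[CH:2]=[C:5]=O`, how high is the barrier, how long are the two changing ring bonds at the transition state, and where on the path does that transition state lie?

The forecaster reasoned that the step is a shift of the imine carbon C4 from the carbonyl carbon C5 to the alkene carbon C3. To the forecaster, a shift of this kind would be geometrically awkward, and it reasoned that the simple picture would forbid it on one face of the alkene. The forecaster thought that the nitrogen on C4 could steady the migrating carbon somewhat, and it thought that the carbonyl group on C5 could do the same for the electrons left at that end. Weighing these points, the forecaster expected the barrier to be a demanding one. The forecaster judged that the product should lie well above the reactant, since it pictured a conjugated ring being traded for a three-membered ring and a ketene. The forecaster concluded that the transition state should therefore look like the product and should come late. It expected the new bond to be fairly short already, and it expected the breaking bond to be stretched beyond a normal single bond and to be slightly the longer of the two.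

Now the answer. The drawn structures settle the bookkeeping. The reactant `[H]/N=[C:4]1\[C:5](=O)[CH:2]=[CH:3]C1C` is a five-membered ring in which C4 carries the imine nitrogen, C5 carries the carbonyl oxygen, and C2 and C3 share the ring double bond. In the product `[H]/N=[C:4]1/C(C)[CH:3]1[CH:2]=[C:5]=O` the ring has three members: C4, C3 and the carbon that bears the methyl group. C4-C3 forms. C5-C4 breaks. C2 and C5 end up outside the ring as a ketene chain. The four reacting atoms C4, C3, C2 and C5 make up a ring of four at the transition state, and the path runs in one stage.

Geometry comes next, bond by bond. For the closing contact the calculation gives C4-C3 at 1.94 Å at the transition state, against C4-C3 at 1.48 Å at the product end of the path. On this length, the blind forecast of 2.05 Å for C4-C3 at the transition state came out 0.11 Å too long, which counts as a hit. For the opening contact the calculation gives C5-C4 at 2.13 Å, against C5-C4 at 1.53 Å at the reactant end of the path. On this length, the blind forecast of 2.15 Å for C5-C4 at the transition state came out 0.02 Å too long, which counts as a hit.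

The next matter is how much bonding each contact carries at the saddle point. A convention is needed here: by bond order is meant the Wiberg bond order in the IAO basis, by charge the IAO charge, at B3LYP-D3(BJ)/def2-SVP. The calculation gives a C4-C3 bond order of 0.46 at the transition state and a C5-C4 bond order of 0.29. The two flanking bonds show a C5-C2 bond order of 1.50 and a C2-C3 bond order of 1.20. Counted as progress, C4-C3 has covered 48% of the way to its product bond order, and C5-C4 has covered 69% of the way to its product bond order. As a single figure, on average the two forming and breaking bonds stand at 59% of their change in bond order. On the position of the transition state, the blind forecast that the transition state would be late does not hold: this is a central transition state.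

The energies close the answer, and they too need a convention: barriers are counted from the minimum at the reactant end of the path; unless something else is named they are given in electronic energy, in the gas phase, at ωB97M-V/def2-TZVP//B3LYP-D3(BJ)/def2-SVP. For the two ends of the path the calculation gives a reaction energy in electronic energy between the minima at the two ends of the path at ωB97M-V/def2-TZVP//B3LYP-D3(BJ)/def2-SVP in the gas phase that comes to 43.5 kcal/mol. For the climb, the calculation gives an 84.5 kcal/mol barrier in electronic energy above the minimum at the reactant end of the path at B3LYP-D3(BJ)/def2-SVP in the gas phase. A second functional gives an 84.8 kcal/mol barrier in electronic energy above the minimum at the reactant end of the path at M06-2X/def2-TZVP//B3LYP-D3(BJ)/def2-SVP in the gas phase. The third gives an 87.0 kcal/mol barrier in electronic energy above the minimum at the reactant end of the path at ωB97M-V/def2-TZVP//B3LYP-D3(BJ)/def2-SVP in the gas phase. On the barrier, the blind forecast of 42.0 kcal/mol for the barrier in electronic energy above the minimum at the reactant end of the path at ωB97M-V/def2-TZVP//B3LYP-D3(BJ)/def2-SVP in the gas phase came out 45.0 kcal/mol too low.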